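Start with the drawing, and trust only that: `F[C:7](=[CH2:9])/[CH:6]=[CH:2]/COC/[CH:3]=[CH:8]/F>>F[C:7]1=[CH:6][C@H:2]2COC[C@H:3]2[C@H:8](F)[CH2:9]1`. What sits on the reacting atoms? C7 carries a fluorine and has C9, a methylene end, on one side and C6 on the other. C8 carries the second fluorine. C2 and C3 each bear one methylene group of the ether tether, and the oxygen stands between those two methylene groups.

The step drawn here, read from left to right, is an intramolecular Diels-Alder reaction.

Which bonds must change? Two bonds form: C9-C8 and C2-C3. C7-C6 rises to a double bond. C9-C7 drops to a single bond, C6-C2 drops to a single bond, and C8-C3 drops to a single bond. The product as drawn holds a six-membered carbocycle fused to a five-membered ring that contains the oxygen.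

From these structures one would expect the tether to hold C3 near C2. The forecaster reasoned that this would force that pair into contact before C9 and C8 could approach, so C2-C3 should change ahead of C9-C8. The forecaster judged that neither partner would be strongly activated, and it expected a demanding barrier. It reasoned that neither partner would be strongly polarized, so the transition state should sit centrally on the path. It expected the whole path to run in one stage through a single saddle.

Now the calculation. The setting, unless another is named: electronic energy, B3LYP-D3(BJ)/def2-SVP, the gas phase, with a barrier measured from the minimum at the reactant end of the path. Bond orders are Wiberg bond orders in the IAO basis and charges are IAO charges.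

Where does the saddle lie? The transition state lies at 43% of the stretch of the path in which the bonds change. Now the atoms C9, C8, C2 and C3: 43% of the way along the stretch of the path in which the bonds change, the electronic energy at B3LYP-D3(BJ)/def2-SVP in the gas phase lies 22.1 kcal/mol above the minimum at the reactant end of the path; C9-C8 measures 2.21 Å (bond order 0.37), C2-C3 measures 2.26 Å (0.33).

How high is that saddle? The calculation gives a barrier of 27.3 kcal/mol at ωB97M-V/def2-TZVP//B3LYP-D3(BJ)/def2-SVP in the gas phase, in electronic energy, above the minimum at the reactant end of the path. The path itself has a barrier of 22.1 kcal/mol at B3LYP-D3(BJ)/def2-SVP in the gas phase, in electronic energy, above the minimum at the reactant end of the path. The blind forecast of 27.0 kcal/mol for the barrier in electronic energy above the minimum at the reactant end of the path at B3LYP-D3(BJ)/def2-SVP in the gas phase came out 4.9 kcal/mol too high.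

How far along are the forming bonds at that saddle? The blind forecast that the transition state would be central does not hold: at the transition state the two forming bonds stand, on average, at 35% of their change in bond order; under 40% counts as early and over 60% as late, so it is early; the per cent of the stretch measures something else, the place on the way.

Do C9-C8 and C2-C3 change one after the other? C9-C8 has made half of its change by 51% of the stretch of the path in which the bonds change, and C2-C3 has made half of its change by 53% of that stretch. At the transition state, C9-C8 and C2-C3 are about equally far along. The blind forecast that C2-C3 would change before C9-C8 along the path stays open: the calculation does not settle it.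

How many stages does the path have? The forecast that the path would run in one stage holds: the path runs in one stage.

Onward to C9-C8 and C2-C3: 98% of the way along the stretch of the path in which the bonds change, the electronic energy at B3LYP-D3(BJ)/def2-SVP in the gas phase lies 22.9 kcal/mol below the minimum at the reactant end of the path; C9-C8 measures 1.63 Å (bond order 0.95), C2-C3 measures 1.73 Å (0.91). At 98% of that stretch the path is not yet at its end: the energy there lies 19.3 kcal/mol above the minimum at the product end of the path. The step has a reaction energy of -42.2 kcal/mol at B3LYP-D3(BJ)/def2-SVP in the gas phase, in electronic energy, between the minima at the two ends of the path.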